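`Brc1ccc(C[C:9]#[CH:8])cc1.Cl[B:5](Cl)[Cl:6]>>Cl[B:5](Cl)/[CH:8]=[C:9](/Cc1ccc(Br)cc1)[Cl:6]`

`Fc1c(F)c(F)c(C[C:9]#[CH:8])c(F)c1F.Cl[B:5](Cl)[Cl:6]>>Fc1c(F)c(F)c(C/[C:9](=[CH:8]/[B:5](Cl)Cl)[Cl:6])c(F)c1F`

Each of the two reactions drawn here, read from left to right, is a haloboration of an alkyne, boron and the halogen adding to one side over four centres.

One change separates the two drawings: the substituents on the aryl ring. The 4-bromophenyl member carries a single bromine on its ring, para to the methylene, and the pentafluorophenyl member carries fluorine on all five open ring positions. Note to self: everything else is drawn identically, atom labels included.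

Each alkyne is terminal. C8 is the end carbon and bears the hydrogen; C9 is the internal carbon and bears the methylene. The other partner in both reactions is boron trichloride, with B5 holding three chlorines, one of them labelled Cl6. Two bonds form and one breaks: C8-B5 forms, C9-Cl6 forms, B5-Cl6 breaks. C8-C9 is drawn triple in the alkyne and double in the product.

Where is the changed group? On neither C8 nor C9. The ring hangs on the methylene carbon, and that carbon is bonded to C9, so one carbon stands between the ring and a reacting atom. The bromine and the fluorines are out on the ring itself.

Each product is an alkenyl dichloroborane: C8 holds its hydrogen and B5 with two remaining chlorines, C9 holds Cl6 and the methylene, and B5 and Cl6 stand on the same side of the double bond.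

The energies at both levels rest on the geometries optimised at B3LYP-D3(BJ)/def2-SVP; the barriers are given in electronic energy, in the gas phase; gaps of 1.0 kcal/mol or less are left uncalled; either member's barrier starts from the separated molecules.

For the 4-bromophenyl member the barrier at B3LYP/def2-SVP is 15.8 kcal/mol, for the pentafluorophenyl member it is 17.4 kcal/mol; the 4-bromophenyl member's is the lower by 1.6 kcal/mol.

At B3LYP-D3(BJ)/def2-SVP one finds a barrier of 7.5 kcal/mol for the 4-bromophenyl member and of 9.1 kcal/mol for the pentafluorophenyl member: the two lie 1.6 kcal/mol apart, and the 4-bromophenyl member has the lower barrier.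

Going from B3LYP/def2-SVP to B3LYP-D3(BJ)/def2-SVP, the barrier of the 4-bromophenyl member moves by -8.3 kcal/mol, that of the pentafluorophenyl member by -8.3 kcal/mol: taken as the pentafluorophenyl member's barrier less the 4-bromophenyl member's, the gap is +1.6 kcal/mol before the change and after, the same to the tenth.

For the 52 pairs counted in this class, which 61 reactions make up, the sizes of the moves have these medians: 8.7 kcal/mol for a barrier, 0.4 kcal/mol for a gap; for eight of ten gaps the move is 1.2 kcal/mol or less; where the gap is called at B3LYP/def2-SVP, in 33 pairs, the order holds at B3LYP-D3(BJ)/def2-SVP in 32, turns in none and is too close to call in 1; this pair is one of those counted.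

If a further pair of this class is in question, the gap at B3LYP-D3(BJ)/def2-SVP is estimated as the gap at B3LYP/def2-SVP, plus or minus 1.2 kcal/mol in eight cases of ten; against a gap's 0.4 kcal/mol, a barrier's own median move is 8.7 kcal/mol: twice as much or more; how true either level is lies outside these numbers.

Worked on this pair: a move of 0.0 kcal/mol, within the allowance of 1.2 kcal/mol; and the order stands: the lower barrier is the 4-bromophenyl member's at B3LYP/def2-SVP and at B3LYP-D3(BJ)/def2-SVP.

How often such an estimate holds was counted on some computed cases of the class; for further cases it may hold less often.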